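Student: Can you take me through this reaction, bond by bond? `C/[N+:4]([CH2-:8])=[CH:1]\C.CC(C)[C:5]#[C:2]C>>CC(C)[C:5]1=[C:2](C)[C@@H:1](C)[N:4](C)[CH2:8]1`

Tutor: Gladly, and we begin with the bonds that have to be made. There are two of them: C1-C2 and C8-C5. As drawn, nothing has to break outright, yet two drawn bonds lose order: C1-N4 drops to a single bond, and C2-C5, a triple bond on the left, stands as a double bond on the right.

Now read the partners atom by atom. In the left-hand molecule, N4 carries a methyl group and a positive formal charge. It is bonded to C8, a methylene end with the negative formal charge, and to C1, which bears a methyl group and one hydrogen. So C8 and C1 are the two ends of a three-atom unit with N4 in the middle. In the other molecule, C2 bears a methyl group and C5 bears an isopropyl group. The new bonds join the ends of the three-atom unit to the two alkyne carbons: C1 to C2, C8 to C5. That closes a ring of five atoms, N4, C1, C2, C5 and C8, and the formal charges are gone from the drawing. N4 stays a ring nitrogen with its methyl group, and C1 becomes a stereocentre. The double bond of the ring lies between the two carbons that carry the methyl and the isopropyl groups.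

As drawn, from left to right, this step is a 1,3-dipolar cycloaddition of an azomethine ylide to an alkyne.

A word on the numbers to come: what follows is electronic energy at B3LYP-D3(BJ)/def2-SVP in the gas phase, with each barrier counted from the complex of the two partners, wherever nothing else is named. Bond orders are Wiberg bond orders in the IAO basis.

Now the path itself, from the reactant end. The path runs in one stage. Keep your eye on two pairs of atoms, C1 with C2 and C8 with C5. Once 2% of the stretch of the path in which the bonds change lies behind, the electronic energy at B3LYP-D3(BJ)/def2-SVP in the gas phase has come to 2.4 kcal/mol above the complex of the two partners; C1-C2 measures 2.88 Å (bond order 0.05), C8-C5 measures 2.85 Å (0.06).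

Where does the transition state lie? The transition state is reached at 29% of the stretch of the path in which the bonds change. How high does it stand? The climb comes out as a barrier of 4.2 kcal/mol in electronic energy above the complex of the two partners at B3LYP-D3(BJ)/def2-SVP in the gas phase. Beside it stands a barrier of 5.1 kcal/mol in electronic energy above the complex of the two partners at ωB97M-V/def2-TZVP//B3LYP-D3(BJ)/def2-SVP in the gas phase. How far have the two new bonds come at that point? The two forming bonds have made 18% of their change in bond order at the transition state, on average: by that measure (under 40% early, over 60% late) it is early; where it lies on the way, in per cent of the stretch, is another measure.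

Now look again at the pairs C1 with C2 and C8 with C5. Once 49% of the stretch of the path in which the bonds change lies behind, the electronic energy at B3LYP-D3(BJ)/def2-SVP in the gas phase has come to 0.3 kcal/mol above the complex of the two partners; C1-C2 measures 2.33 Å (bond order 0.39), C8-C5 measures 2.24 Å (0.43). At 49% of that stretch the path is not yet at its end: the energy there lies 73.7 kcal/mol above the minimum at the product end of the path. The calculation gives a reaction energy of -73.4 kcal/mol in electronic energy between the minima at the two ends of the path at B3LYP-D3(BJ)/def2-SVP in the gas phase.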